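`CC(=O)Oc1cccc([C:2]#[N+:5][S-:9])c1.C[CH:8]=[CH2:7]>>CC(=O)Oc1cccc([C:2]2=[N:5][S:9][CH2:7][C@@H:8]2C)c1`

`CC(=O)Oc1cccc([C:2]#[N+:5][S-:9])c1.CO[CH:8]=[CH2:7]>>CO[C@@H:8]1[C:2](c2cccc(OC(C)=O)c2)=[N:5][S:9][CH2:7]1`

Read from left to right, both reactions drawn here are of one class: each is a 1,3-dipolar cycloaddition of a nitrile sulfide to an alkene.

The single change between the two structures is the group on C8: the methyl member carries a methyl group there, and the methoxy member carries a methoxy group, joined to C8 through its oxygen. Everything else is shared. The nitrile sulfide in both reactions has C2 triply bonded to N5 and N5 bonded to S9, drawn with a positive charge on N5 and a negative charge on S9. C2 is attached to a benzene ring, and that ring carries an acetate ester, bound through oxygen at the position meta to C2. The alkene partner is propene in the methyl member and methyl vinyl ether in the methoxy member. Its double bond is C8-C7, with C7 a methylene end and C8 holding one hydrogen and the varied group.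

Two bonds form in each reaction: C2-C8 and S9-C7. As drawn, C2-N5 goes from a triple to a double bond, C8-C7 drops to a single bond, and no bond breaks outright. The varied group stands directly on C8, an atom that gains a bond. Each product is a neutral five-membered ring holding one sulfur, one nitrogen and three carbons. That ring runs C2, N5, S9, C7, C8 and back to C2, with the aryl group on C2 and the varied group on C8, now a stereocentre.

The energies at both levels rest on the geometries optimised at B3LYP-D3(BJ)/def2-SVP; which barrier is the lower is said only for gaps over 1.0 kcal/mol; every barrier below is an electronic energy in the gas phase; for either member a barrier is the height above the separated molecules.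

At B3LYP-D3(BJ)/def2-SVP the barrier is 5.4 kcal/mol for the methyl member and 7.4 kcal/mol for the methoxy member; the gap is 2.0 kcal/mol, and the lower barrier is the methyl member's.

For the methyl member the barrier at B3LYP-D3(BJ)/def2-TZVP is 7.2 kcal/mol, for the methoxy member it is 10.6 kcal/mol; the gap is 3.4 kcal/mol, and the lower barrier is the methyl member's.

Between B3LYP-D3(BJ)/def2-SVP and B3LYP-D3(BJ)/def2-TZVP the two barriers move by +1.8 kcal/mol (the methyl member) and +3.2 kcal/mol (the methoxy member); with its sign, as the methoxy member's barrier less the methyl member's, the gap reads +2.0 kcal/mol and then +3.4 kcal/mol: a move of 1.4 kcal/mol.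

With 522 pairs of 364 reactions of this class counted, 2.7 kcal/mol is the median size of a barrier's move and 0.4 kcal/mol that of a gap's; eight of ten gaps move by 0.8 kcal/mol or less; among the 284 pairs with a called gap at B3LYP-D3(BJ)/def2-SVP the order is the same at B3LYP-D3(BJ)/def2-TZVP for 254, the other way round for none and too close to call for 30; this pair is among those counted.

Where a further pair of the class comes in, the gap at B3LYP-D3(BJ)/def2-TZVP is estimated as the gap at B3LYP-D3(BJ)/def2-SVP, plus or minus 0.8 kcal/mol in eight cases of ten; a barrier by itself moves by 2.7 kcal/mol in the median, at least twice as far as a gap (0.4 kcal/mol); what is counted is what the change of level does to a pair's gap, not the error of either level.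

With 1.4 kcal/mol, the move of this pair's gap lies beyond the allowance of 0.8 kcal/mol; and the order stands: the lower barrier is the methyl member's at B3LYP-D3(BJ)/def2-SVP and at B3LYP-D3(BJ)/def2-TZVP.

How often such an estimate holds was counted on some computed cases of the class; for further cases it may hold less often.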